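What does the step `C[CH2:1][N+:6]([C@@]1(N)C[CH-:4]1)=[CH2:2]>>C[CH2:1][CH:4]1CC1(N)[N:6]=[CH2:2]` change at its labelled atoms, how high is its barrier in two kinds of calculation, and what does that say for a next step of its class? The reactant is built on a three-membered carbon ring, and both charged centres sit on or next to that ring. C4, a ring carbon with one hydrogen, carries the formal negative charge, and its ring neighbours are a plain methylene and an unlabelled carbon that bears an amino group and N6. N6 carries the formal positive charge; besides that ring carbon it bears the ethyl group, attached through C1, and the methylene end C2, by a double bond. The class of this step gathers steps that start from one molecule, drawn from a public data set and recomputed alike, in each of which, as here, a carbon-carbon bond forms and a carbon-nitrogen bond breaks. In the steps of one class the same bonds change and the same ones share an atom; the members have at most 10 non-hydrogen atoms. Here the new bond is C4-C1, and C1-N6 is the bond that breaks, with C1 as the atom they share. N6 and C4 are not bonded to each other: the unlabelled ring carbon stands between them. The ethyl group passes from N6 to C4. New in the product is an ethyl-bearing ring carbon at C4, with one hydrogen and no formal charge, and N6, now neutral, bears only the ring carbon and C2.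

On geometries from B3LYP-D3(BJ)/def2-SVP throughout: electronic energies in the gas phase, with barriers from the minimum at the reactant end of the path. This step's barrier reads 34.9 kcal/mol at B3LYP-D3(BJ)/def2-SVP and 36.3 kcal/mol at ωB97M-V/def2-TZVP, a move by +1.4 kcal/mol. Of its class 155 steps are computed alike: for them that move has a median of +0.3 kcal/mol, and eight of ten lie between -5.1 kcal/mol and +6.3 kcal/mol: this step lies inside that span. Between B3LYP-D3(BJ)/def2-SVP and ωB97M-V/def2-TZVP the class's median move is small, +0.3 kcal/mol: on a next step of this class computed alike it is the allowance that counts: 6.0 kcal/mol around the barrier at B3LYP-D3(BJ)/def2-SVP with the median added, as in eight of ten or more of these steps. This step's own barriers, 34.9 kcal/mol at B3LYP-D3(BJ)/def2-SVP and 36.3 kcal/mol at ωB97M-V/def2-TZVP, differ by 1.4 kcal/mol; the sum with the median, 35.2 kcal/mol, is 1.1 kcal/mol off, within the allowance. This step belongs to the 155 steps counted.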